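I start with what is drawn. The amino member is `[H]/N=C\[C:1]12O[N:6]1[C:2](N)=[CH:8]2`. The methyl member is `[H]/N=C\[C:1]12O[N:6]1[C:2](C)=[CH:8]2`. In both, a three-membered ring and a four-membered ring share one edge, and that edge is C1-N6. C1 also carries the ring oxygen and the exocyclic imine carbon. C2 is bonded to N6 and to C8. The varied group sits on C2. That puts it next to N6, an atom that gives up a bond, and not on it.

Only one bond has to go. C1-N6 breaks, and the two small rings merge into one five-membered ring, as in `[H]/N=C\[C:1]12O[N:6]1[C:2](N)=[CH:8]2>>[H]/N=C\[c:1]1o[n:6][c:2](N)[cH:8]1`.

Now the guess from the structures alone. The forecaster reasoned that a lone-pair group on C2 would push electron density through the ring double bond toward C8. It thought that this density should assist the cleavage from the far side. The forecaster argued that the amino nitrogen, C2 and N6 form an arrangement that would help N6 settle into the new ring. A methyl group was expected to offer only weak help. The forecaster also reasoned that the amino lone pair would already be conjugated in the reactant, so that the margin should be small. It expected the amino member to have the lower barrier.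

I need a convention first: energies are given in electronic energy at ωB97M-V/def2-TZVP//B3LYP-D3(BJ)/def2-SVP in the gas phase, unless something else is named, and a barrier is counted from the minimum at the reactant end of the path. On the order of the two members, the blind forecast that the amino member would have the lower barrier holds: the barrier in electronic energy above the minimum at the reactant end of the path at ωB97M-V/def2-TZVP//B3LYP-D3(BJ)/def2-SVP in the gas phase for the amino member, 21.9 kcal/mol, is lower than that for the methyl member, 26.0 kcal/mol. As to the size of the difference, the blind forecast of 1.5 kcal/mol for the gap by which the amino member would lie below the other, both barriers taken in electronic energy above the minimum at the reactant end of the path at ωB97M-V/def2-TZVP//B3LYP-D3(BJ)/def2-SVP in the gas phase, came out 2.6 kcal/mol too small. I commit to the computed difference: the barrier in electronic energy above the minimum at the reactant end of the path at ωB97M-V/def2-TZVP//B3LYP-D3(BJ)/def2-SVP in the gas phase of the amino member lies 4.1 kcal/mol below that of the methyl member.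

Next I look at each transition state. A word on definitions: bond orders are Wiberg bond orders in the IAO basis and charges are IAO charges, at B3LYP-D3(BJ)/def2-SVP. The breaking bond is my opening question. In one member C1-N6 has made 64% of its change in bond order at the transition state of the amino member. In the other C1-N6 has made 69% of its change in bond order at the transition state of the methyl member. On position along the path, the transition state is late in both members.

Then the two ends of that bond. At the carbon end, the charge on C1 at the transition state of the methyl member, 0.40 e, and that at the transition state of the amino member, 0.38 e, are about the same. At the nitrogen end, the neighbour of the varied group, the charge on N6 at the transition state of the methyl member, -0.27 e, is more positive than that at the transition state of the amino member, -0.31 e.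

Where does each step end? The calculation finds that the reaction energy in electronic energy between the minima at the two ends of the path at ωB97M-V/def2-TZVP//B3LYP-D3(BJ)/def2-SVP in the gas phase for the amino member, -65.7 kcal/mol, is higher than that for the methyl member, -69.0 kcal/mol.

Which charge goes along with the barrier in this pair?

In this pair the lower barrier in electronic energy above the minimum at the reactant end of the path at ωB97M-V/def2-TZVP//B3LYP-D3(BJ)/def2-SVP in the gas phase goes with the more negative charge on N6 at the transition state.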